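What changes in the step `CCC[C:7]#[N+:6][S-:3].c1ccc([C:4]#[CH:9])nc1>>CCC[c:7]1[n:6][s:3][cH:9][c:4]1-c1ccccn1`, what barrier does the calculation give it, and what does that barrier say for a next step of its class? In the nitrile sulfide, C7 carries a straight propyl chain and is drawn triply bonded to N6; N6 has a formal positive charge and is bonded to S3, which has a formal negative charge and no other neighbour. In the alkyne, C4 carries a pyridine ring, joined through the ring carbon next to the ring nitrogen, and is triply bonded to C9, which bears one hydrogen atom. The step drawn here, read from left to right, is a 1,3-dipolar cycloaddition of a nitrile sulfide to an alkyne.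

The nitrile sulfide brings three atoms in a row, C7, N6 and S3, and the alkyne brings two, C4 and C9. Two bonds form: C7-C4 joins the carbon with the propyl chain to the carbon with the pyridine ring, and S3-C9 joins the sulfur end to the alkyne carbon with the hydrogen. C7-N6, a triple bond as drawn in the nitrile sulfide, and C4-C9, a triple bond as drawn in the alkyne, both become ring bonds of the product. No atom leaves and no bond breaks. The pyridine ring has no labelled atom, and none of its bonds changes as drawn.

The product holds one new five-membered ring, an isothiazole, built from all five of these atoms. In it, the propyl chain stays on C7, the pyridine ring stays on C4 and the hydrogen stays on C9, while N6 and S3 are neutral as drawn.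

Both barriers are electronic energies in the gas phase, counted from the separated molecules, on geometries from B3LYP-D3(BJ)/def2-SVP. From B3LYP/def2-SVP to B3LYP-D3(BJ)/def2-SVP this step's barrier goes from 12.8 kcal/mol to 3.0 kcal/mol: by -9.8 kcal/mol. That move has a median of -8.1 kcal/mol in its class (298 steps computed alike) and runs from -10.0 kcal/mol to -6.1 kcal/mol in eight of ten: this step lies inside that span. What to allow for on a next step of this class computed alike: 2.0 kcal/mol around the barrier at B3LYP/def2-SVP with the class's median added, as in eight of ten or more of these steps. This step's own sum, 4.7 kcal/mol, misses its barrier at B3LYP-D3(BJ)/def2-SVP by 1.7 kcal/mol: within the allowance.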